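How far along its path does the saddle point of this step lie, and does it stand with the others of its class?

Two bonds have to be made in `CC(C)[C:7](C)=[C:8]=O.FC[CH:6]=[O:4]>>CC(C)[C@@:7]1(C)[C:8](=O)[O:4][C@H:6]1CF`: C7-C6 and C8-O4. As drawn, from left to right, this step is a [2+2] cycloaddition of a ketene with a carbonyl compound to a beta-lactone. Two bonds already present change as well. C7-C8 drops to a single bond. C6-O4 drops to a single bond.

Let us take the partners one at a time and read what each brings to the reacting atoms. The ketene is `CC(C)[C:7](C)=[C:8]=O`. Its C8 is double-bonded to C7 on one side and to its own oxygen on the other, and it carries no further group. C7 carries a methyl group and an isopropyl group, and no hydrogen.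

The carbonyl compound is `FC[CH:6]=[O:4]`. Here C6 is double-bonded to O4, and it carries one hydrogen and a fluoromethyl group. The fluorine therefore stands on the carbon next to C6, one bond away from the reacting atom. O4 carries nothing besides C6.

Now the product, `CC(C)[C@@:7]1(C)[C:8](=O)[O:4][C@H:6]1CF`. Walk around its ring: C7 is joined to C8, C8 to O4, O4 to C6, and C6 back to C7. That makes a ring of four atoms, three carbons and one oxygen. C8 keeps its own oxygen as a carbonyl group outside the ring, and O4 is the ring oxygen beside it. C7 still carries its methyl and isopropyl groups, and its other two bonds go to C8 and C6. C6 still carries its hydrogen and its fluoromethyl group, and its other two bonds go to C7 and O4. Both C7 and C6 are drawn as stereocentres in the product.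

So the new C7-C6 bond links a carbon with no hydrogen to a carbon with one hydrogen. The new C8-O4 bond links the carbonyl carbon of the ketene to the oxygen of the partner. A path runs from the saddle point down to both ends, and along it all four bonds named at the start change.

Counted from the complex of the two partners, the energies are electronic, at B3LYP-D3(BJ)/def2-SVP in the gas phase; how far a bond has come is measured by the share made of its change in Wiberg bond order from end to end of the path. This step's barrier is 25.8 kcal/mol and its reaction energy -32.0 kcal/mol. At the saddle point C7-C6 measures 2.16 Å (bond order 0.37) and C8-O4 measures 2.00 Å (bond order 0.30). The 342 steps of its class, computed alike, have a median of 34% for how far the two forming bonds have come at the saddle point, and eight of ten lie between 29% and 41%; here it is 33% on the mean: this step lies inside that span. Halved at the median of their reaction energies, -30.7 kcal/mol, these steps show a median of 32% at the saddle points of the more downhill half and of 36% in the other half: 4 points apart, the more downhill half the less far along, but step by step the tie is weak (a correlation of +0.33 between reaction energy and progress; under +0.50): in this class the two halves do not part clearly; this step is of the more downhill half. Its class beside two others computed alike, in the order of their median reaction energies; each gives that median and the median of how far the bonds have come at the saddle points: a 1,3-dipolar cycloaddition of a diazo compound to an alkyne, 233 steps: -44.0 kcal/mol, 27%; this step's class, 342 steps: -30.7 kcal/mol, 34%; an electrocyclic ring opening of a cyclobutenone to a vinylketene, 632 steps: -1.5 kcal/mol, 59%. A next step of this step's class has 7 points to allow for around the class's median: eight of ten or more of its steps keep within that.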